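A: In `C/[CH:9]=[CH:5]/[N-:2][N+:4]#[C:1]CC#N>>C[C@H:9]1[CH:5]=[N:2][N:4]=[C:1]1CC#N` the bond to make is C1-C9, and no bond is drawn as breaking.

B: What else has to change in the chain?

A: C5-C9 drops to a single bond and N2-C5 rises to a double bond. C1-N4 is drawn triple on the left and double on the right. C9 keeps its methyl group, and C1 keeps the methylene that carries the cyano group. C1, N4, N2, C5 and C9 make up the five-membered ring of the product.

A: The step drawn here, read from left to right, is a 1,5-electrocyclisation of an N-vinyl nitrile imine.

B: Where do the structures of the path come from?

A: The saddle point and the minima on both sides were optimised at B3LYP-D3(BJ)/def2-SVP. Every other level is a single point on those geometries.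

B: Two questions, then. How high is the barrier to making C1-C9? And how far does that number differ from level to level?

A: Unless something else is named, an energy here is an electronic energy at B3LYP-D3(BJ)/def2-SVP in the gas phase and a barrier is counted from the reactant at its lowest located minimum. The geometry's own level assigns the step a barrier that comes to 18.1 kcal/mol above the reactant at its lowest located minimum, in electronic energy at B3LYP-D3(BJ)/def2-SVP in the gas phase.

B: And with the same functional in another basis set?

A: That single point carries a barrier that comes to 15.6 kcal/mol above the reactant at its lowest located minimum, in electronic energy at B3LYP-D3(BJ)/6-31G(d)//B3LYP-D3(BJ)/def2-SVP in the gas phase. One functional after another, the next level brings a barrier that comes to 16.5 kcal/mol above the reactant at its lowest located minimum, in electronic energy at PBE0-D3(BJ)/def2-TZVP//B3LYP-D3(BJ)/def2-SVP in the gas phase.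

B: Two of the levels share a functional. What do they give?

A: The first of the pair has a barrier that comes to 16.4 kcal/mol above the reactant at its lowest located minimum, in electronic energy at M06-2X/6-311+G(d,p)//B3LYP-D3(BJ)/def2-SVP in the gas phase. The second has a barrier that comes to 17.9 kcal/mol above the reactant at its lowest located minimum, in electronic energy at M06-2X/def2-TZVP//B3LYP-D3(BJ)/def2-SVP in the gas phase.

B: And the remaining level?

A: There the step has a barrier that comes to 13.8 kcal/mol above the reactant at its lowest located minimum, in electronic energy at ωB97M-V/def2-TZVP//B3LYP-D3(BJ)/def2-SVP in the gas phase.

B: What separates the open chain from the ring, level by level?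

A: The calculation starts from a reaction energy that comes to -38.4 kcal/mol between the reactant and the product, each at its lowest located minimum, in electronic energy at B3LYP-D3(BJ)/def2-SVP in the gas phase. Beside it stands a reaction energy that comes to -42.8 kcal/mol between the reactant and the product, each at its lowest located minimum, in electronic energy at B3LYP-D3(BJ)/6-31G(d)//B3LYP-D3(BJ)/def2-SVP in the gas phase. Next comes a reaction energy that comes to -44.8 kcal/mol between the reactant and the product, each at its lowest located minimum, in electronic energy at PBE0-D3(BJ)/def2-TZVP//B3LYP-D3(BJ)/def2-SVP in the gas phase. The pair contributes a reaction energy that comes to -48.7 kcal/mol between the reactant and the product, each at its lowest located minimum, in electronic energy at M06-2X/6-311+G(d,p)//B3LYP-D3(BJ)/def2-SVP in the gas phase. Its second member contributes a reaction energy that comes to -46.3 kcal/mol between the reactant and the product, each at its lowest located minimum, in electronic energy at M06-2X/def2-TZVP//B3LYP-D3(BJ)/def2-SVP in the gas phase. The remaining level closes the series with a reaction energy that comes to -51.4 kcal/mol between the reactant and the product, each at its lowest located minimum, in electronic energy at ωB97M-V/def2-TZVP//B3LYP-D3(BJ)/def2-SVP in the gas phase.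

B: Now the barriers again, each set against the geometry's own level, in the same order. What is the shift for the other basis set?

A: With B3LYP-D3(BJ)/def2-SVP as the reference, B3LYP-D3(BJ)/6-31G(d)//B3LYP-D3(BJ)/def2-SVP gives a barrier, counted from the reactant at its lowest located minimum, that is 2.5 kcal/mol lower, in electronic energy in the gas phase.

B: The next functional?

A: With B3LYP-D3(BJ)/def2-SVP as the reference, PBE0-D3(BJ)/def2-TZVP//B3LYP-D3(BJ)/def2-SVP gives a barrier, counted from the reactant at its lowest located minimum, that is 1.6 kcal/mol lower, in electronic energy in the gas phase.

B: And the pair?

A: With B3LYP-D3(BJ)/def2-SVP as the reference, M06-2X/6-311+G(d,p)//B3LYP-D3(BJ)/def2-SVP gives a barrier, counted from the reactant at its lowest located minimum, that is 1.7 kcal/mol lower, in electronic energy in the gas phase. With B3LYP-D3(BJ)/def2-SVP as the reference, M06-2X/def2-TZVP//B3LYP-D3(BJ)/def2-SVP moves the barrier, counted from the reactant at its lowest located minimum, by no more than 0.2 kcal/mol, in electronic energy in the gas phase: the two values count as about the same.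

B: Which leaves one level.

A: With B3LYP-D3(BJ)/def2-SVP as the reference, ωB97M-V/def2-TZVP//B3LYP-D3(BJ)/def2-SVP gives a barrier, counted from the reactant at its lowest located minimum, that is 4.3 kcal/mol lower, in electronic energy in the gas phase.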